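Let us start with what you can read straight off the drawing of `C[C:1](=[C:2]=O)[CH:8](N)O`. C1 carries a methyl group, it is doubly bonded to C2, and C2 in turn is doubly bonded to an oxygen. The third neighbour of C1 is C8, a carbon that holds an amino group, a hydroxyl group and the hydrogen H8. Now look at the product, `C[CH:1]1[C:2](=O)[C:8]1(N)O`. What is new there? C8 is joined to C2, so C1, C2 and C8 make up a three-membered ring, with the oxygen still doubly bonded to C2. The hydrogen H8 has left C8 and sits on C1. The amino and hydroxyl groups stay where they were.

List the changes. C8-C2 forms. C1-H8 forms. C8-H8 breaks. C1-C2 drops to a single bond. The reacting atoms C1, C2, C8 and H8 form a ring of four at the transition state.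

That leaves you with three open questions. Does the ring closure go along with the hydrogen shift, or does one of them come ahead of the other? Where on the path does the transition state lie? And how high is the barrier?

Two conventions are needed for the walk along the path. On the energies: unless something else is named, an energy here is an electronic energy at B3LYP-D3(BJ)/def2-SVP in the gas phase, and a barrier is counted from the minimum at the reactant end of the path. On the bonds: the bond orders are of Wiberg's kind, in the IAO basis.

Begin near the reactant end and look at two things: the distance between C8 and C2, and the place of H8. 1% into the stretch of the path in which the bonds change, the electronic energy at B3LYP-D3(BJ)/def2-SVP in the gas phase stands at 41.4 kcal/mol above the minimum at the reactant end of the path; C1-H8 is 2.30 Å long (bond order 0.00), C8-C2 is 2.18 Å long (0.16), C8-H8 is 1.10 Å long (0.92).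

Now move on toward the middle of the stretch. Keep your eye on the same three bonds, and ask yourself which of the entries differ from those you have just read. 51% into that stretch the energy stands at 69.2 kcal/mol; C1-H8 is 2.07 Å long (bond order 0.02), C8-C2 is 1.68 Å long (0.67), C8-H8 is 1.10 Å long (0.90).

So what is the sequence? For the ring bond against the bond that releases the hydrogen, along the path C8-H8 lags behind C8-C2. For the ring bond against the bond that receives the hydrogen, along the path C1-H8 lags behind C8-C2.

Where does the top of the path lie? The calculation finds that the transition state comes at 80% of the stretch of the path in which the bonds change.

And how high is it? At the level of the geometry, the top of the path corresponds to a 77.1 kcal/mol barrier in electronic energy above the minimum at the reactant end of the path at B3LYP-D3(BJ)/def2-SVP in the gas phase. A second energy evaluation on the same geometries yields a 77.0 kcal/mol barrier in electronic energy above the minimum at the reactant end of the path at ωB97M-V/def2-TZVP//B3LYP-D3(BJ)/def2-SVP in the gas phase.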